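One group differs between the two ring compounds: the methoxycarbonyl member `COC(=O)c1cc[nH]c(=O)n1` carries an ester group where the methoxy member `COc1cc[nH]c(=O)n1` carries a methoxy group. The reaction, drawn for the methoxycarbonyl member, is `COC(=O)c1cc[nH:6][c:4](=[O:9])n1.[OH2:2]>>COC(=O)c1cc[n:6][c:4]([OH:9])n1.[OH2:2]`. Water takes H6 from N6 and passes H2 to O9. The varied group stands on a ring carbon that gains and loses no bond, and that carbon is next to no reacting atom: the unlabelled ring nitrogen separates it from C4. What has to be known? Does a group at that distance touch the barrier, and does it touch all four bonds in the same way?

Any barrier needs a convention for counting: unless something else is named, barriers are counted from the separated molecules and given in electronic energy, in a conductor-like polarizable continuum model of water, at ωB97M-V/def2-TZVP//B3LYP-D3(BJ)/ma-def2-SVP (with p functions on hydrogen); the geometries were optimised in that medium too. In the calculation, going from the methoxycarbonyl member to the methoxy member raises the barrier in electronic energy above the separated molecules at ωB97M-V/def2-TZVP//B3LYP-D3(BJ)/ma-def2-SVP (with p functions on hydrogen) in a conductor-like polarizable continuum model of water by 2.1 kcal/mol, from 10.5 kcal/mol to 12.6 kcal/mol.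

What differs at the transition state? Start with H6-N6, which breaks at N6, the ring atom across from the varied carbon. How long is it in each member? H6-N6 at the transition state of the methoxycarbonyl member, 1.40 Å, is longer than that bond at the transition state of the methoxy member, 1.28 Å. Then H6-O2, the new bond from that hydrogen to the water oxygen: H6-O2 at the transition state of the methoxy member, 1.23 Å, is longer than that bond at the transition state of the methoxycarbonyl member, 1.14 Å. The second hydrogen, H2, has to be checked on both of its sides: O2-H2 at the transition state of the methoxycarbonyl member, 1.12 Å, is shorter than that bond at the transition state of the methoxy member, 1.26 Å, and O9-H2 at the transition state of the methoxycarbonyl member, 1.36 Å, is longer than that bond at the transition state of the methoxy member, 1.19 Å.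

Lengths are one measure, bond order another: bond orders are Wiberg bond orders in the IAO basis, at B3LYP-D3(BJ)/ma-def2-SVP (with p functions on hydrogen). How far have the four bonds come? The mean share of their change in bond order that the four forming and breaking bonds have made at the transition state of the methoxycarbonyl member, 49%, and that at the transition state of the methoxy member, 54%, are about the same. How evenly do they change? The synchronicity at the transition state of the methoxycarbonyl member, 0.84, is smaller than that at the transition state of the methoxy member, 0.97. Inside the methoxycarbonyl member, which bonds have moved on? At the transition state of the methoxycarbonyl member, H6-O2 is further along than O9-H2, and at the transition state of the methoxycarbonyl member, O9-H2 is less advanced than H6-N6. Where on the path does the saddle point stand? The transition state is central in both members. And where does the step end? The reaction energy in electronic energy between the separate, relaxed molecules of the two sides at ωB97M-V/def2-TZVP//B3LYP-D3(BJ)/ma-def2-SVP (with p functions on hydrogen) in a conductor-like polarizable continuum model of water for the methoxycarbonyl member, 3.5 kcal/mol, is lower than that for the methoxy member, 6.8 kcal/mol.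

Does the barrier go along with the H6-N6 distance at the transition state?

In this pair the lower barrier in electronic energy above the separated molecules at ωB97M-V/def2-TZVP//B3LYP-D3(BJ)/ma-def2-SVP (with p functions on hydrogen) in a conductor-like polarizable continuum model of water goes with the longer H6-N6 distance at the transition state.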